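`C[N+:7](C)([CH2:3][C:2](C(F)F)=[CH2:8])[O-:9]`

Take the bonds C8-O9 and C3-N7 in `C[N+:7](C)([CH2:3][C:2](C(F)F)=[CH2:8])[O-:9]>>C[N:7](C)[O:9][CH2:8][C:2](C(F)F)=[CH2:3]`: which one has to be made and which one has to be broken? As drawn, from left to right, this step is a [2,3]-Meisenheimer rearrangement of an allylic amine oxide. Read the two sides and you have your answer: C8-O9 is the new bond on the product side, and C3-N7 is gone from it. What is the molecule on the left? It is an amine oxide, with a formal plus charge on N7 and a formal minus charge on O9. N7 carries two methyl groups and, through C3, an allyl chain, and that chain ends in the methylene carbon C8, joined to C2 by the double bond. Now the right side: what have you got there? You have a neutral molecule, a hydroxylamine whose oxygen bears the allyl chain, with both formal charges gone. O9 holds that chain through C8, and N7, with C3 lost, is a dimethylamino nitrogen. Where does the double bond stand? C8-C2 drops to a single bond, and C2-C3 rises to a double bond, which leaves C3 as the methylene end on the product side. And what sits at the reacting atoms? C2, the central carbon of the allyl chain, bears a difluoromethyl group. Throughout this class one molecule becomes another; everything here is at B3LYP-D3(BJ)/def2-SVP in the gas phase, the geometries and harmonic frequencies too; each reaction energy is the difference between the reactant and the product, each at its lowest located minimum: what the product side has, less what the reactant side has; free energies are for ideal gases at 298.15 K, each species at 1 atm; the entropy term of a correction is minus that temperature times the change of entropy, so a loss of entropy gives it a plus sign. This step's reaction energy is -13.9 kcal/mol in electronic energy and -15.8 kcal/mol in free energy: a correction of -1.9 kcal/mol. The number of molecules stays the same, so translation and nearly all rotation carry over: the entropy term alone comes to -1.5 kcal/mol; the remaining -0.4 kcal/mol of the correction comes from zero-point energy and thermal enthalpy. Leaving the class aside and counting all 17,607 computed steps in which one molecule becomes another, none larger than 26 non-hydrogen atoms, +0.1 kcal/mol is the median correction, and from -1.6 kcal/mol to +3.1 kcal/mol lie four in five; so the rule by the count of molecules reads, for a step of no known class: its electronic reaction energy unchanged, with 3.0 kcal/mol as the margin. In this one class 91 steps are counted: median correction -1.8 kcal/mol, four fifths of them between -2.5 kcal/mol and -1.0 kcal/mol; the step told here stands inside that range. With the class known, take 1.8 kcal/mol off a further step's electronic reaction energy to get the one in free energy, with a margin of 0.8 kcal/mol, and at least four in five of the counted corrections lie that near the median; the margins told here describe the correction's spread, not the reaction energy's accuracy. Worked on this step, the rule by the count of molecules keeps -13.9 kcal/mol; the calculation has -15.8 kcal/mol; the two lie 1.9 kcal/mol apart, inside the count's margin of 3.0 kcal/mol. The class's rule on this step: -13.9 kcal/mol less 1.8 kcal/mol gives -15.7 kcal/mol, which lies 0.1 kcal/mol from the computed -15.8 kcal/mol, inside the class's margin of 0.8 kcal/mol; on this step the class's rule is the closer of the two.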